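`Fc1ccc([C:9]#[N+:8][CH2-:1])cc1.C[C@H](Br)[CH:2]=[O:6]`

The bonds to be made are C9-C2 and C1-O6, in the reaction `Fc1ccc([C:9]#[N+:8][CH2-:1])cc1.C[C@H](Br)[CH:2]=[O:6]>>C[C@H](Br)[C@@H:2]1[C:9](c2ccc(F)cc2)=[N:8][CH2:1][O:6]1`. The step drawn here, read from left to right, is a 1,3-dipolar cycloaddition of a nitrile ylide to a carbonyl group. The left side holds two separate molecules. One is the nitrile ylide, drawn with a carbon-nitrogen triple bond between C9 and N8, a formal positive charge on N8 and a formal negative charge on C1, its methylene end. C9 carries a benzene ring with a fluorine atom para to the point of attachment. The other molecule is an aldehyde of three carbons: C2 is the aldehyde carbon, doubly bonded to O6, and the carbon next to it is a stereocentre bearing a bromine atom and a methyl group. The right side holds one molecule, built around a five-membered ring of one oxygen, one nitrogen and three carbons. Two bonds form: C9-C2 joins the aryl-bearing carbon of the ylide to the aldehyde carbon, and C1-O6 joins the methylene end to the carbonyl oxygen. C2-O6 drops to a single bond. Of the triple bond between C9 and N8, the product drawing keeps a double bond, the only double bond in the ring. The product is drawn with formal charges on none of its atoms. C2 keeps its hydrogen and its bromine-bearing neighbour and is drawn as a new stereocentre of defined configuration. Geometries, harmonic frequencies and energies are all computed at B3LYP-D3(BJ)/def2-SVP in the gas phase; both reaction energies are taken between the separate, relaxed molecules of the two sides, the reactant side's energy being taken off the product side's; throughout this class two molecules become one. The correction of this step is +5.6 kcal/mol: its reaction energy is -58.4 kcal/mol in electronic energy and -52.8 kcal/mol with zero-point energy. Every vibration keeps some energy even at absolute zero, its zero-point energy; one molecule made from two has more vibrations than the two had together. Taking every class together, over 22,029 computed steps in which two molecules become one, none larger than 28 non-hydrogen atoms, the median of the corrections is +4.5 kcal/mol and four in five fall between +3.4 kcal/mol and +5.6 kcal/mol; without a class to go by, the estimate is the electronic reaction energy plus 4.5 kcal/mol, give or take 1.1 kcal/mol. That count is mostly of cycloadditions, though, and a whole class of any kind can lie outside its margin. +6.0 kcal/mol is the median correction of 51 counted steps of this one class; four in five of them lie from +5.6 kcal/mol to +6.6 kcal/mol; the step told here stands at the lower end of that range. The reaction energy with zero-point energy of a further step of this class is estimated by its electronic reaction energy plus 6.0 kcal/mol, the margin being 0.6 kcal/mol, as far as that range reaches from the median; neither margin says how accurate a reaction energy is at this level: each measures the spread of the correction. On this step the coarser rule gives -53.9 kcal/mol against -52.8 kcal/mol computed: 1.1 kcal/mol apart, inside the coarser rule's margin of 1.1 kcal/mol. By the class's rule the estimate is -58.4 kcal/mol plus 6.0 kcal/mol, or -52.4 kcal/mol: a gap of 0.4 kcal/mol to the computed -52.8 kcal/mol, inside that rule's margin of 0.6 kcal/mol; the nearer estimate is the class's.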